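In `C[C:8]1(C)[N:4]=[N:7][C:6](c2ccoc2)(c2ccoc2)[S:3]1>>C[C:8](C)=[S+:3][C-:6](c1ccoc1)c1ccoc1.[N:4]#[N:7]`, C8-N4 and N7-C6 are the two bonds that break, and no new pair of atoms is joined. C8-S3 rises to a double bond, and N4-N7 is drawn as a triple bond in the product. The step drawn here, read from left to right, is a loss of dinitrogen from a 2,5-dihydro-1,3,4-thiadiazole to a reactive thiocarbonyl ylide, which goes on to a thiirane in the Barton-Kellogg olefination. The ring of the reactant has five members: S3, C8, N4, N7 and C6. C8 carries two methyl groups, C6 carries two furan rings, and S3 lies between these two carbons. The nitrogen pair N4 and N7 leaves the ring as one molecule, while C8 and C6 both stay bonded to S3. The product as drawn has a formal positive charge on S3 and a formal negative charge on C6. The bonds to the methyl groups and the furan rings are the same on both sides of the drawing.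

How long are the two breaking bonds in the reactant? The optimised structure has a C8-N4 distance of 1.48 Å at the reactant end of the path and an N7-C6 distance of 1.52 Å. And at the saddle point, which has a single imaginary frequency of 384i cm-1? There the calculation has 1.92 Å for C8-N4 and 2.13 Å for N7-C6 at the transition state. How far has each bond changed in its electronic character? For this question, the bond orders are of Wiberg's kind, in the IAO basis and the charges are IAO charges, at B3LYP-D3(BJ)/def2-SVP. The saddle point carries C8-N4 with a bond order of 0.49 at the transition state and N7-C6 with a bond order of 0.38. Next to these stand C8-S3 with a bond order of 1.11 and N4-N7 with a bond order of 2.46. In terms of progress, C8-N4 has covered 50% of the way to its product bond order, and N7-C6 has covered 59% of the way to its product bond order. Where on the path does this structure lie? Here the two breaking bonds have made 55% of their change in bond order on average, and the saddle point is central. Which bond carries the motion through the saddle point? In the calculation, of the stretching of the two breaking bonds in the imaginary mode, C8-N4 makes up 79%.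

What happens to the charge at the two carbons that lose nitrogen? The calculation places a charge of 0.02 e on C6 at the reactant end of the path and a charge of -0.12 e on C6 at the transition state. At the other carbon it places a charge of 0.04 e on C8 at the reactant end of the path and a charge of -0.03 e on C8 at the transition state. How many stages does the path pass through? In the calculation, the path has a single stage.

How high is the barrier, and where does the step end? In the following, what follows is free energy (harmonic, 1 M) at ωB97M-V/def2-TZVP on geometries from B3LYP-D3(BJ)/def2-SVP in the gas phase wherever nothing else is named, with each barrier counted from the minimum at the reactant end of the path. The calculation gives a 24.2 kcal/mol barrier at ωB97M-V/def2-TZVP//B3LYP-D3(BJ)/def2-SVP in the gas phase, in free energy (harmonic, 1 M), above the minimum at the reactant end of the path. The step ends with a reaction energy of -5.3 kcal/mol at ωB97M-V/def2-TZVP//B3LYP-D3(BJ)/def2-SVP in the gas phase, in free energy (harmonic, 1 M), between the minima at the two ends of the path.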